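The bonds to make and to give up can be read straight off the drawing: `COc1ccc([C:4]#[N+:8][S-:1])cc1.C[C:5]1=[CH:7]C1>>COc1ccc([C:4]2=[N:8][S:1][C@@H:7]3C[C@:5]23C)cc1`. Two new bonds have to be made, C4-C5 and S1-C7, and nothing is cut outright: C4-N8 goes from triple to double, and C5-C7 drops to a single bond.

Take the left-hand molecule. It is a nitrile sulfide: the aryl ring carries a methoxy group para to C4, C4 is triple-bonded to N8, and N8 is bonded to S1. As drawn, N8 carries a formal plus charge and S1 a formal minus charge. The right-hand molecule is a methylcyclopropene: a three-membered carbon ring with the double bond C5-C7, a methyl group on C5, one hydrogen on C7 and an unlabelled methylene closing the ring. So C4 and S1 are the two ends of the three-atom chain, and C5 and C7 are the two ends of the double bond.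

Which end meets which? The product settles that as drawn: C4 is tied to the methyl-bearing C5, and S1 is tied to C7, the carbon with the hydrogen. Walk around the new ring: C4, N8, S1, C7, C5 and back to C4. That is a five-membered ring holding one sulfur and one nitrogen. It shares the edge C5-C7 with the three-membered ring, which stays in place, the methylene still bridging C5 and C7. In the product C5 is a quaternary carbon, bonded to C4, C7, the methylene and the methyl group. C7 keeps its hydrogen and has S1, C5 and the methylene as neighbours. The formal charges are gone: N8 is double-bonded to C4 and singly bonded to S1, and the aryl ring stays on C4.

The reaction is written as one step, with both new bonds made in that same step. How high is the barrier for it?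

Each number in a solvent rests on single points at the gas-phase geometries, in electronic energy at B3LYP-D3(BJ)/def2-SVP, and is set against the gas phase; the barrier is counted from the complex of the two partners; up to 0.5 kcal/mol counts as about the same. For the step as drawn the calculation gives a barrier of 10.5 kcal/mol in the gas phase. For acetonitrile, the conductor-like model raises the barrier by 1.6 kcal/mol; SMD raises it by 2.0 kcal/mol. For toluene, the conductor-like model raises the barrier by 0.8 kcal/mol; SMD raises it by 1.4 kcal/mol. Of the two solvents in the conductor-like model, acetonitrile gives the higher barrier, by 0.8 kcal/mol. The methoxy group and the methyl group stand outside the set of labelled atoms, and their bonds stay as drawn. Charges are IAO charges. The labelled atoms are C4, N8 and S1 of the nitrile sulfide and C5 and C7 of the ring alkene as drawn: C4-C5 and S1-C7 form, C4-N8 becomes a double bond and C5-C7 drops to a single bond. At the transition state the labelled atoms bear about as much charge, signs aside, as at the reactant end of the path. In every 100 steps computed alike whose labelled atoms bear about as much charge, signs aside, at the transition state, acetonitrile in the conductor-like model lowers the barrier in 48, raises it in 17 and leaves it about the same in 35: this step belongs to the 17 with the higher barrier; in SMD acetonitrile raises this step's barrier.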